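A: Look at the ring in `C[C:4]1=[C:1](c2ccc(C#N)cc2)[CH2:5][O:2][S@:6](=O)[CH2:7]1`. C4 carries a methyl group and C1 carries the phenyl ring with its cyano group, and these two carbons share the ring double bond. Next to them stand two methylene ends: C5, bound to O2, and C7, bound to S6. S6 also bears a second oxygen, outside the ring.

B: And what has to happen to that ring?

A: The reaction as drawn is `C[C:4]1=[C:1](c2ccc(C#N)cc2)[CH2:5][O:2][S@:6](=O)[CH2:7]1>>C[C:4]([C:1](c1ccc(C#N)cc1)=[CH2:5])=[CH2:7].O=[S:6]=[O:2]`. C7-S6 breaks and C5-O2 breaks. C7-C4 rises to a double bond, C1-C5 rises to a double bond, O2-S6 rises to a double bond, and C4-C1 drops to a single bond. The products are the diene `C=C(C)C(=C)c1ccc(C#N)cc1` and `O=S=O`.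

B: So where is the fork, if the bonds are alike on both sides?

A: In the name alone: there is an exo path and an endo path. Each has the reacting atoms in a ring of six at its transition state. Same bonds, same products.

B: What would one expect from the structures?

A: The forecaster reasoned that the aryl group with its cyano group would pull electron density out of the diene. It expected that the oxygen outside the ring would donate into that pi system in the endo arrangement. It argued that the exo arrangement would lose this contact. The forecaster expected that the endo transition state would lie below the exo one, and it guessed a size for the gap too. Unless something else is named, an energy here is an electronic energy at ωB97M-V/def2-TZVP on geometries from B3LYP-D3(BJ)/def2-SVP in the gas phase, and a barrier is counted from the reactant at its lowest located minimum. The blind forecast that the endo path would have the lower barrier holds: the barrier in electronic energy above the reactant at its lowest located minimum at ωB97M-V/def2-TZVP//B3LYP-D3(BJ)/def2-SVP in the gas phase on the exo path, 26.6 kcal/mol, is higher than that on the endo path, 22.7 kcal/mol. On the size of the gap, the blind forecast of 2.0 kcal/mol for the gap by which the endo path would lie below the other, both barriers taken in electronic energy above the reactant at its lowest located minimum at ωB97M-V/def2-TZVP//B3LYP-D3(BJ)/def2-SVP in the gas phase, came out 1.9 kcal/mol too small, which counts as a hit.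

B: Now the saddle points. What does the exo one look like?

A: The optimised exo saddle point has 2.33 Å for C7-S6 and 1.95 Å for C5-O2 at the exo transition state. By bond order is meant the Wiberg bond order in the IAO basis, at B3LYP-D3(BJ)/def2-SVP. On that measure, the two breaking bonds have made 55% of their change in bond order on average at the exo transition state.

B: And the endo one?

A: The endo saddle point has 2.22 Å for C7-S6 and 1.99 Å for C5-O2 at the endo transition state, and the two breaking bonds have made 54% of their change in bond order on average.

B: Are the two equally far along?

A: The mean share of their change in bond order that the two breaking bonds have made at the exo transition state, 55%, and that at the endo transition state, 54%, are about the same.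

B: How evenly do the two breaking bonds share the change on each path?

A: On that question, the synchronicity at the endo transition state, 0.90, is smaller than that at the exo transition state, 0.98.

B: What about C5-O2 on the two paths, and where does each saddle point sit along its path?

A: For that bond, C5-O2 at the exo transition state, 1.95 Å, is shorter than that bond at the endo transition state, 1.99 Å. Along the reaction coordinate, the transition state is central in both paths.

B: Then the verdict on the two paths.

A: The endo path is favoured over the exo path, of the paths computed. In the calculation, the barrier in electronic energy above the reactant at its lowest located minimum at ωB97M-V/def2-TZVP//B3LYP-D3(BJ)/def2-SVP in the gas phase of the endo path lies 3.9 kcal/mol below that of the exo path.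

B: Do the two paths differ at the product end?

A: The reaction energy in electronic energy between the separate, relaxed molecules of the two sides at ωB97M-V/def2-TZVP//B3LYP-D3(BJ)/def2-SVP in the gas phase on the exo path, 9.7 kcal/mol, and that on the endo path, 9.7 kcal/mol, are about the same.

B: Is there a second pair of barriers to set beside these?

A: Yes, and the barrier in electronic energy above the reactant at its lowest located minimum at B3LYP-D3(BJ)/def2-SVP in the gas phase on the endo path, 17.7 kcal/mol, is lower than that on the exo path, 21.0 kcal/mol.

B: Does the C7-S6 distance at the transition state go along with the barrier?

A: In this pair the lower barrier in electronic energy above the reactant at its lowest located minimum at ωB97M-V/def2-TZVP//B3LYP-D3(BJ)/def2-SVP in the gas phase goes with the shorter C7-S6 distance at the transition state.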